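A forecaster working from the drawing alone could see which atoms are joined, which groups sit on which atoms and which bonds change. It could not see any energy, any bond length or the shape of the saddle point. The reaction as drawn is `CS(=O)(=O)[N:4]=[N+:7]=[N-:1].CC[C:6]#[C:8]C>>CC[c:6]1[n:1][n:7][n:4](S(C)(=O)=O)[c:8]1C`. The step drawn here, read from left to right, is a 1,3-dipolar cycloaddition of an azide to an alkyne. Partner A is `CS(=O)(=O)[N:4]=[N+:7]=[N-:1]`, which bears N1, N4 and N7, and partner B is `C[C:8]#[C:6]CC`, which bears C6 and C8.

Reading the drawing is simple enough. In partner A the sulfonyl group is attached to N4, N7 is the middle nitrogen, and N1 is the open end of the chain. In partner B, C6 carries an ethyl group and C8 carries a methyl group. N4-C8 and N1-C6 are the two bonds that form. The product drawn on the right has a five-membered ring of three nitrogens and two carbons.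

The forecaster reasoned that the sulfonyl group would pull electron density out of the azide. It expected that pull to make N1 the more electrophilic end. It thought the alkyne would be a modestly electron-rich partner giving electrons to the azide. The forecaster expected N1-C6 to be the shorter of the two forming bonds at the transition state. N4-C8 was expected to stay noticeably longer because N4 should be the less electrophilic nitrogen and the sulfonyl group should resist close approach to the methyl group on C8. The forecaster reasoned that neither partner was specially activated. The alkyne would have to bend its substituents away from a straight line and two molecules would have to give up their freedom of motion. From these costs the forecaster inferred a definite figure for the barrier. The forecaster pictured a central transition state because both forming bonds should still be long.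

Now the saddle point itself. The optimised structure has N4-C8 at 2.31 Å at the transition state. The forecast of 2.32 Å for N4-C8 proved 0.01 Å too long, which counts as a hit. In the same structure the calculation has N1-C6 at 2.11 Å. For this bond, the forecast of 2.18 Å for N1-C6 proved 0.07 Å too long, which counts as a hit. The finished ring has N4-C8 at 1.37 Å at the product end of the path and N1-C6 at 1.37 Å.

Distances are one measure, and bond orders are another. Charges are IAO charges and bond orders are Wiberg bond orders in the IAO basis, at B3LYP-D3(BJ)/def2-SVP. The saddle point has a bond order of 0.21 for N4-C8 at the transition state and a bond order of 0.32 for N1-C6. The bonds each partner brought along appear there with a bond order of 2.13 for N7-N1 and a bond order of 2.45 for C8-C6. Put as progress, N4-C8 has made 17% of its change in bond order, and N1-C6 has made 25% of its change in bond order. The two forming bonds have made 21% of their change in bond order on average. The blind forecast that the transition state would be central does not hold: the transition state is early.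

The structure has a single imaginary frequency of 336i cm-1. In that motion N4-C8 makes up 29% of the stretching of the two forming bonds in the imaginary mode, and N1-C6 makes up 71% of the stretching of the two forming bonds in the imaginary mode. The path runs in one stage.

Energies are what a chemist planning this step wants to see. Unless something else is named, an energy here is a free energy (harmonic, 1 atm) at ωB97M-V/def2-TZVP on geometries from B3LYP-D3(BJ)/def2-SVP in the gas phase and a barrier is counted from the separated molecules. Bending each partner out of its relaxed shape costs energy, and the electronic distortion energy of partner B at B3LYP-D3(BJ)/def2-SVP in the gas phase, 8.8 kcal/mol, is smaller than that of partner A, 23.4 kcal/mol. Next to these stands an electronic interaction energy of -19.2 kcal/mol between the two distorted partners at the transition state at B3LYP-D3(BJ)/def2-SVP in the gas phase. The climb on the electronic surface comes out as a 12.9 kcal/mol barrier above the separated molecules, in electronic energy at B3LYP-D3(BJ)/def2-SVP in the gas phase. One side question is what a surrounding continuum does to that climb, and here the barrier, counted from the separated molecules, rises by 1.9 kcal/mol on the way from the gas phase into the SMD (solvation model based on density) continuum model of acetonitrile, at B3LYP-D3(BJ)/def2-SVP, in electronic energy. Across the whole step the calculation has a reaction energy of -49.4 kcal/mol between the separate, relaxed molecules of the two sides, in free energy (harmonic, 1 atm) at ωB97M-V/def2-TZVP//B3LYP-D3(BJ)/def2-SVP in the gas phase.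

That leaves the free-energy climb, the figure a synthetic chemist reads with most care. One set of structures, the saddle point and the minima on both sides as optimised at B3LYP-D3(BJ)/def2-SVP, gives a barrier in free energy (harmonic, 1 atm) above the separated molecules in the gas phase of 27.0 kcal/mol at B3LYP-D3(BJ)/def2-SVP, 32.4 kcal/mol at B3LYP/6-31G(d), 32.6 kcal/mol at M06-2X/6-311+G(d,p), 36.4 kcal/mol at M06-2X/def2-TZVP and 33.2 kcal/mol at ωB97M-V/def2-TZVP. The blind forecast of 31.0 kcal/mol for the barrier in free energy (harmonic, 1 atm) above the separated molecules at ωB97M-V/def2-TZVP//B3LYP-D3(BJ)/def2-SVP in the gas phase proved 2.2 kcal/mol too low.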